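The question is this: for the step `C/[N:5]=[N+:3](\C)[N-:2]C(=O)C(F)(F)F.C/[CH:1]=[CH:7]\C>>C[N:5]1[N:3](C)[N:2](C(=O)C(F)(F)F)[C@@H:7](C)[C@H:1]1C`, how high is the barrier and what does the transition state look like?

On seeing the structures the forecaster thought that the trifluoroacetyl group on N2 would pull electron density away from that end of the nitrogen chain. As drawn, from left to right, this step is a 1,3-dipolar cycloaddition of an azimine to an alkene. Here partner A is `C/[N:5]=[N+:3](\C)[N-:2]C(=O)C(F)(F)F`, which bears N2, N3 and N5, and partner B is `C/[CH:1]=[CH:7]\C`, which bears C1 and C7.

The drawing can be read directly. N2 is the anionic end of the chain and carries the trifluoroacetyl group. N3 is the positively charged middle atom and carries a methyl group. N5 is joined to N3 by the double bond and also carries a methyl group. C1 and C7 are the two carbons of the alkene double bond, and each bears one methyl group. Two bonds form, N5-C1 and N2-C7. N5-N3 drops to a single bond, and C1-C7 drops to a single bond. The product as drawn holds a five-membered ring of three nitrogens and two carbons.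

The forecaster reasoned that two donating methyl groups would make partner B the electron-rich partner. Electrons were expected to flow from partner B into partner A. The forecaster reasoned from the equivalence of C1 and C7 that any difference between the new bonds would have to come from partner A. It reasoned that N2 would couple less readily because its lone pair would be shared with the carbonyl. The methylated end at N5 was expected to build its bond more readily. N5-C1 was expected to be the shorter of the two forming bonds at the transition state, and N2-C7 was expected to be the longer.

For the barrier, the forecaster judged that an activated dipole of this sort should add readily to a simple alkene. The cis arrangement of the methyl groups was expected to add some cost. The forecaster reasoned that two strong new bonds should make the step strongly exothermic. The forecaster concluded that the transition state would sit on the reactant side and be early.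

The orbitals of the separate partners come first. The calculation places the HOMO of partner B at -6.6 eV at B3LYP-D3(BJ)/def2-SVP and the LUMO of partner A at -2.8 eV at B3LYP-D3(BJ)/def2-SVP. Across the pair, the gap from the HOMO of partner B to the LUMO of partner A at B3LYP-D3(BJ)/def2-SVP, 3.8 eV, is smaller than the gap from the HOMO of partner A to the LUMO of partner B at B3LYP-D3(BJ)/def2-SVP, 7.8 eV.

Now the energies. Barriers are counted from the separated molecules; unless something else is named they are given in enthalpy, in the gas phase, at ωB97M-V/def2-TZVP//B3LYP-D3(BJ)/def2-SVP. Over the whole step the calculation gives a -40.3 kcal/mol reaction energy in enthalpy between the separate, relaxed molecules of the two sides at ωB97M-V/def2-TZVP//B3LYP-D3(BJ)/def2-SVP in the gas phase. Between the two ends lies a 13.3 kcal/mol barrier in enthalpy above the separated molecules at ωB97M-V/def2-TZVP//B3LYP-D3(BJ)/def2-SVP in the gas phase. The blind forecast of 17.5 kcal/mol for the barrier in enthalpy above the separated molecules at ωB97M-V/def2-TZVP//B3LYP-D3(BJ)/def2-SVP in the gas phase was 4.2 kcal/mol too high.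

The transition state is of exo shape and has a single imaginary frequency of 332i cm-1. Along the path the bonds change in one stage.

Next comes the geometry of that saddle point. The optimised structure has N5-C1 at 2.04 Å at the transition state. The forecast of 2.16 Å for N5-C1 was 0.12 Å too long, which counts as a hit. The other forming bond appears as N2-C7 at 2.20 Å. The forecast of 2.32 Å for N2-C7 was 0.12 Å too long, which counts as a hit. Side by side, N5-C1 at the transition state, 2.04 Å, is shorter than N2-C7, 2.20 Å. The path ends with N5-C1 at 1.46 Å at the product end of the path and N2-C7 at 1.49 Å.

The motion at the saddle point can be split between the two new bonds: N5-C1 makes up 66% of the stretching of the two forming bonds in the imaginary mode, and N2-C7 makes up 34% of the stretching of the two forming bonds in the imaginary mode.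

What remains is the look of the transition state. The bond orders are of Wiberg's kind, in the IAO basis and the charges are IAO charges, at B3LYP-D3(BJ)/def2-SVP. The calculation assigns an N5-C1 bond order of 0.43 at the transition state and an N2-C7 bond order of 0.32. In partner A and partner B, respectively, the same structure shows an N5-N3 bond order of 1.31 and a C1-C7 bond order of 1.42. Measured against the two ends of the path, N5-C1 stands at 44% of its change in bond order, and N2-C7 stands at 34% of its change in bond order. The two forming bonds have made 39% of their change in bond order on average. The blind forecast that the transition state would be early holds: the saddle point is early.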